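Notes to self on the ketene loss from `[H]/N=[CH:2]\[CH2:3][C:9](=O)[OH:4]`. Read the drawing before anything else. C2 is the imine carbon: it carries the doubly bonded nitrogen with its hydrogen, one hydrogen of its own, and the methylene carbon C3. C3 sits between C2 and the acid carbon C9. C9 bears the carbonyl oxygen and the hydroxyl oxygen O4. The products are `O=[C:9]=[CH2:3]` and `[H]/N=[CH:2]\[OH:4]`. So the hydroxyl group has to move across: C2-O4 forms, C3-C2 breaks, and C9-O4 breaks. C3 and C9 stay joined and end up as the two carbons of the ketene. The reacting atoms C2, C3, C9 and O4 form a ring of four atoms at the transition state.

What would one expect from the drawing alone? The forecaster reasoned that a four-atom ring of reacting atoms should make the climb costly. It thought that the nitrogen lone pair could steady positive character on C2, and that the acid carbonyl could take up electron density from C3, so that the cost should be partly offset. The forecaster argued that O4 should begin bonding to C2 first, because that attack would start the electron flow that pushes O4 off C9. It expected C9-O4 to give way afterwards, as the ketene finishes forming. The forecaster pictured a late transition state, with C3-C2 expected to be largely gone by then. Because attack and release would be separated along the path, the forecaster expected two stages around the one saddle point.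

Now the path itself, from the reactant end. Two conventions before any number. For bonds: by bond order is meant the Wiberg bond order in the IAO basis, by charge the IAO charge. For energies: unless something else is named, an energy here is an electronic energy at B3LYP-D3(BJ)/def2-SVP in the gas phase, and a barrier is counted from the minimum at the reactant end of the path.

Where do the four atoms stand at the start of the stretch? Look at the gap between O4 and C2, and at the two bonds that have to go: 1% into the stretch of the path in which the bonds change, the electronic energy at B3LYP-D3(BJ)/def2-SVP in the gas phase stands at 19.8 kcal/mol above the minimum at the reactant end of the path; C2-O4 is 2.41 Å long (bond order 0.02), C3-C2 is 1.64 Å long (0.90), C9-O4 is 1.36 Å long (1.05).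

Next, the top of the profile. The calculation gives an 81.0 kcal/mol barrier in electronic energy above the minimum at the reactant end of the path at B3LYP-D3(BJ)/def2-SVP in the gas phase. A single point on the same geometry gives an 83.4 kcal/mol barrier in electronic energy above the minimum at the reactant end of the path at ωB97M-V/def2-TZVP//B3LYP-D3(BJ)/def2-SVP in the gas phase. On the height, the blind forecast of 52.0 kcal/mol for the barrier in electronic energy above the minimum at the reactant end of the path at B3LYP-D3(BJ)/def2-SVP in the gas phase came out 29.0 kcal/mol too low.

Where on the stretch is that top? The transition state lies at 56% of the stretch of the path in which the bonds change. As for its position, the blind forecast that the transition state would be late does not hold: judged by how far the bond changes have come, the transition state is central.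

Do the bonds change one after the other? For the carbon-carbon bond and the new carbon-oxygen bond there is an answer: along the path C3-C2 changes before C2-O4. Concerning the two bonds to O4: the blind forecast that C2-O4 would change before C9-O4 along the path stays open: the calculation does not settle it. The forecast that the path would run in two stages does not hold: the path has a single stage.

Finally the product end. What to check here is whether O4 now belongs to C2, and how the distances from C3 to C2 and from C9 to O4 stand once the ketene and the imidic acid fragment are apart: 98% into the stretch of the path in which the bonds change, the electronic energy at B3LYP-D3(BJ)/def2-SVP in the gas phase stands at 46.8 kcal/mol above the minimum at the reactant end of the path; C2-O4 is 1.38 Å long (bond order 1.00), C3-C2 is 2.75 Å long (0.01), C9-O4 is 2.20 Å long (0.08).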